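Four bonds have to change in `Fc1ccccc1[NH2+:6][BH3-:3].C/[CH:2]=[N:4]/C>>Fc1ccccc1[NH:6][BH2:3].C[CH2:2][NH:4]C`: H6-N4 and H3-C2 form, while H6-N6 and B3-H3 break. The step drawn here, read from left to right, is a transfer of two hydrogens from an amine borane to an imine.

Read the left side atom by atom. In `[BH3-:3][NH2+:6]c1ccccc1F` the nitrogen N6 carries H6, one other hydrogen, the boron B3 and an aromatic ring with a fluorine beside the point of attachment. B3 carries H3 and two other hydrogens. The drawing puts a formal positive charge on N6 and a formal negative charge on B3. In `C/[CH:2]=[N:4]/C` the carbon C2 is doubly bonded to N4; C2 bears a methyl group and one hydrogen, and N4 bears a methyl group.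

So H6 has to pass from N6 to N4, and H3 from B3 to C2. On the right, `[BH2:3][NH:6]c1ccccc1F` has lost both of them and `C[CH2:2][NH:4]C` has gained them: the former H6 is bonded to N4 and the former H3 to C2. C2 now carries two hydrogens and N4 carries one, and C2-N4 drops to a single bond. The other hydrogen on N6 and the two others on B3 stay where they are, and the aromatic ring and its fluorine are the same on both sides.

The drawing leaves open how the two hydrogens travel. Energies are given in electronic energy at B3LYP-D3(BJ)/def2-SVP in the gas phase, unless something else is named, and a barrier is counted from the complex of the two partners. To follow each bond along the way, note that the bond orders are of Wiberg's kind, in the IAO basis.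

Look at H6, between N6 and N4, and at H3, between B3 and C2. 25% into the stretch of the path in which the bonds change, the electronic energy at B3LYP-D3(BJ)/def2-SVP in the gas phase stands at 17.2 kcal/mol above the complex of the two partners; H6-N4 is 1.13 Å long (bond order 0.63), H3-C2 is 2.16 Å long (0.07), H6-N6 is 1.54 Å long (0.25), B3-H3 is 1.27 Å long (0.87).

Where does the transition state lie on this path? The transition state lies at 29% of the stretch of the path in which the bonds change. Judged by how far the bond changes have come, the transition state is early.

How high is the barrier that has to be crossed? The calculation gives a barrier of 17.2 kcal/mol in electronic energy above the complex of the two partners at B3LYP-D3(BJ)/def2-SVP in the gas phase. Beside it stands a barrier of 19.6 kcal/mol in electronic energy above the complex of the two partners at ωB97M-V/def2-TZVP//B3LYP-D3(BJ)/def2-SVP in the gas phase.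

Do the bonds change together or one after the other? Along the path H6-N4 changes before H3-C2, and along the path H6-N6 changes before B3-H3. Along the path the bonds change in one stage.

How do the two bonds at each hydrogen stand with each other at the transition state? H6-N6 and H6-N4 are about equally far along at the transition state, and at the transition state, B3-H3 and H3-C2 are about equally far along.

Now turn to H3, held between B3 and C2. 48% into the stretch of the path in which the bonds change, the electronic energy at B3LYP-D3(BJ)/def2-SVP in the gas phase stands at 15.1 kcal/mol above the complex of the two partners; H6-N4 is 1.05 Å long (bond order 0.77), H3-C2 is 1.83 Å long (0.23), H6-N6 is 1.80 Å long (0.11), B3-H3 is 1.36 Å long (0.69). The point at 48% of that stretch is not the path's end: its energy stands 37.1 kcal/mol above the minimum at the product end of the path. The step as drawn has a reaction energy in electronic energy between the minima at the two ends of the path at B3LYP-D3(BJ)/def2-SVP in the gas phase that comes to -22.0 kcal/mol.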